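`C=C/[CH:5]=[N+:8](\C)[CH2-:3].CC[C:7]#[C:1]C>>C=C[C@@H:5]1[N:8](C)[CH2:3][C:7](CC)=[C:1]1C`

`CC/[CH:5]=[N+:8](\C)[CH2-:3].CC[C:7]#[C:1]C>>CC[C@@H:5]1[N:8](C)[CH2:3][C:7](CC)=[C:1]1C`

The two reactions shown share their class: either one, taken from left to right as drawn, is a 1,3-dipolar cycloaddition of an azomethine ylide to an alkyne.

Both reactions have on the left-hand side the same alkyne, whose triple bond C1-C7 carries a methyl group on C1 and an ethyl group on C7, and an azomethine ylide built on the same chain of three atoms, C5, N8 and C3, with a methyl group on N8. In that chain C5 is double-bonded to N8, N8 bears a formal positive charge, and C3 is a methylene end bearing a formal negative charge. The right-hand side of each reaction is one neutral molecule, a five-membered ring of C5, N8, C3, C7 and C1. It has two bonds that the left-hand side lacks: C5-C1 and C3-C7 are new. C5-N8 drops to a single bond, and the triple bond C1-C7 is a double bond in the ring. Of the formal charges on N8 and C3, none remains. The one group that differs stands on C5: the vinyl member has a vinyl group there, the ethyl member an ethyl group. It sits directly on an atom whose bonds change: on the left-hand side the ylide carbon double-bonded to N8, on the right-hand side the ring carbon bonded to N8 and C1.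

The structures of reactants and products were optimised once, at B3LYP-D3(BJ)/def2-SVP, and both levels use them; lower means more negative or less positive, and a lower member is named only where the two differ by more than 1.0 kcal/mol; right-hand side less left-hand side, taken between the separate, relaxed molecules of the two sides: that is either member's reaction energy; what is compared throughout is the electronic reaction energy in the gas phase.

For the reaction energy at M06-2X/def2-TZVP the calculation returns -74.0 kcal/mol for the vinyl member and -84.8 kcal/mol for the ethyl member, so that the ethyl member lies 10.8 kcal/mol lower.

Taken at ωB97M-V/def2-TZVP, the reaction energy is -81.5 kcal/mol in the vinyl member's case and -90.7 kcal/mol in the ethyl member's; the two differ by 9.2 kcal/mol, with the ethyl member the lower.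

Run the ethyl member's reaction forwards and the vinyl member's backwards, on paper: the energy of that exchange is the ethyl member's reaction energy less the vinyl member's.

As the level changes, the vinyl member's reaction energy shifts by -7.5 kcal/mol, the ethyl member's by -5.9 kcal/mol; the difference was -10.8 kcal/mol and becomes -9.2 kcal/mol: a change of 1.6 kcal/mol.

From 582 reactions of this class 876 pairs were formed and counted: the median shift of a reaction energy is 5.6 kcal/mol in size, the median change of a difference 0.4 kcal/mol; eight in ten differences change by 0.9 kcal/mol or less; for the 762 pairs that can be ranked at M06-2X/def2-TZVP, the ranking at ωB97M-V/def2-TZVP is the same in 750, reversed in none and too close to call in 12; the pairs counted for the class include this pair.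

For one more pair from the class, take the difference at ωB97M-V/def2-TZVP to be its value at M06-2X/def2-TZVP: within 0.9 kcal/mol of that value eight times out of ten; in 750 of the 762 ranked pairs the lower member stays the same; single reaction energies are shifted at least twice as much, 5.6 kcal/mol against 0.4 kcal/mol in the median; the 0.9 kcal/mol reflects how the differences scatter, not how accurate either level is.

Held against that rule, this pair's difference changes by 1.6 kcal/mol, outside the rule's 0.9 kcal/mol; the ranking is the same both times: the ethyl member lies lower at M06-2X/def2-TZVP and at ωB97M-V/def2-TZVP.

How often such an estimate holds was counted on some computed cases of the class; for further cases it may hold less often.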